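`C/[CH:7]=[CH:8]/Br.CC(C)[C:10](=[O:1])[O:9][OH:4]>>C[C@H:7]1[C@H:8](Br)[O:4]1.CC(C)[C:10]([OH:1])=[O:9]` and `C/[CH:7]=[CH:8]/C.CC(C)[C:10](=[O:1])[O:9][OH:4]>>C[C@@H:7]1[C@@H:8](C)[O:4]1.CC(C)[C:10]([OH:1])=[O:9]`

The two reactions shown share their class: either one, taken from left to right as drawn, is an epoxidation of an alkene by a peracid (the Prilezhaev reaction).

One group separates the two: on C8 the bromo member carries a bromine atom, the methyl member a methyl group. Left-hand side of each reaction: an alkene with its double bond C7-C8, and the peracid, whose chain runs from C10 through O9 and O4 to H4, with O1 doubly bonded to C10. Right-hand side of each: an epoxide, the three-membered ring of C7, C8 and O4, and a carboxylic acid, with the former H4 bonded to O1. Three bonds stand on the right that the left-hand side lacks: C7-O4, C8-O4 and H4-O1. Two are gone: O4-H4 and O4-O9. C7-C8 drops to a single bond. O9-C10 rises to a double bond, and C10-O1 drops to a single bond. The changed group stands directly on an atom whose bonds change. On the left-hand side that atom, C8, is an alkene carbon; on the right-hand side C8 is a ring carbon, bonded to O4 and C7.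

A difference of 1.0 kcal/mol or less is too close to call; above that, the lower reaction energy is the more negative or less positive one; one definition serves both members: right-hand side less left-hand side, taken between the separate, relaxed molecules of the two sides; the reaction energies compared are electronic ones, for the gas phase; the same structures, those optimised at B3LYP-D3(BJ)/def2-SVP, are used at both levels. At M06-2X/def2-TZVP the bromo member shows a reaction energy of -53.8 kcal/mol, the methyl member one of -55.1 kcal/mol; the difference comes to 1.3 kcal/mol, and the lower value belongs to the methyl member. The reaction energies at ωB97M-V/def2-TZVP are -50.9 kcal/mol (the bromo member) and -51.8 kcal/mol (the methyl member): too close to call, the difference being 0.9 kcal/mol. Subtracting the bromo member's reaction energy from the methyl member's gives the energy of a formal exchange: the methyl member's reaction forwards, the bromo member's backwards. Between M06-2X/def2-TZVP and ωB97M-V/def2-TZVP the shifts in reaction energy are +2.9 kcal/mol for the bromo member, +3.3 kcal/mol for the methyl member: the difference goes from -1.3 kcal/mol to -0.9 kcal/mol, a change of 0.4 kcal/mol. The count for this class covers 756 pairs built from 492 reactions: a pair's difference changes by a median of 0.2 kcal/mol, against 3.1 kcal/mol for a reaction energy alone, both as sizes; in eight pairs out of ten the change is 0.4 kcal/mol or less; of 420 pairs with a lower member at M06-2X/def2-TZVP, that member is still the lower at ωB97M-V/def2-TZVP in 391, the other one in none, and the call is too close in 29; the pairs counted for the class include this pair. For a pair of the class that was not counted, take the difference as it stands at M06-2X/def2-TZVP and use that value at ωB97M-V/def2-TZVP: eight pairs out of ten stay within 0.4 kcal/mol; of the 420 ranked pairs the ranking survives in 391; single reaction energies are shifted at least twice as much, 3.1 kcal/mol against 0.2 kcal/mol in the median; agreement between the two settings is counted; the accuracy of either level is a separate matter. For this pair the rule is off by 0.4 kcal/mol, a miss within the 0.4 kcal/mol that covers eight pairs in ten; and a ranking is possible at M06-2X/def2-TZVP (the methyl member lower) but not at ωB97M-V/def2-TZVP.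

How often such an estimate holds was counted on some computed cases of the class; for further cases it may hold less often.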